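`Br/[CH:2]=[CH:8]/[O:9][CH2:4][CH:6]=[CH2:7]`

Six atoms carry every change in this step: C2, C8, O9, C4, C6 and C7, and at the saddle point they form a ring of six atoms in a chair shape. The reactant is `Br/[CH:2]=[CH:8]/[O:9][CH2:4][CH:6]=[CH2:7]`, the product `Br[C@@H:2]([CH2:7][CH:6]=[CH2:4])[CH:8]=[O:9]`. Reading the two structures side by side, C2-C7 forms and O9-C4 breaks. C8-O9 rises to a double bond and so does C4-C6. C2-C8 drops to a single bond and so does C6-C7. The bromine stays on C2 throughout, and C2 ends as a stereocentre next to the aldehyde carbon C8.

What has to be fixed before any height is quoted? The convention: barriers are counted from the reactant at its lowest located minimum; unless something else is named they are given in electronic energy, in the gas phase, at B3LYP-D3(BJ)/def2-SVP. The saddle point and the minima on both sides were optimised at that level, and every other level named below is a single point on those structures.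

How high is the barrier there, and what happens to it when the level is exchanged? What does the dispersion term contribute? I take the shifts before the heights. On the dispersion question, at B3LYP-D3(BJ)/def2-SVP, in electronic energy, the D3(BJ) dispersion term lowers the barrier, counted from the reactant at its lowest located minimum, by 3.4 kcal/mol. What does the other basis set do under the same functional? In the calculation, going from B3LYP-D3(BJ)/def2-SVP to B3LYP-D3(BJ)/def2-TZVP//B3LYP-D3(BJ)/def2-SVP, in electronic energy in the gas phase, lowers the barrier, counted from the reactant at its lowest located minimum, by 1.9 kcal/mol. Then the remaining levels, one name at a time. For the next one, going from B3LYP-D3(BJ)/def2-SVP to M06-2X/6-31G(d)//B3LYP-D3(BJ)/def2-SVP, in electronic energy in the gas phase, raises the barrier, counted from the reactant at its lowest located minimum, by 5.4 kcal/mol. Next, going from B3LYP-D3(BJ)/def2-SVP to PBE0-D3(BJ)/def2-TZVP//B3LYP-D3(BJ)/def2-SVP, in electronic energy in the gas phase, raises the barrier, counted from the reactant at its lowest located minimum, by 1.1 kcal/mol. For the remaining level, going from B3LYP-D3(BJ)/def2-SVP to ωB97X-D/def2-SVP//B3LYP-D3(BJ)/def2-SVP, in electronic energy in the gas phase, raises the barrier, counted from the reactant at its lowest located minimum, by 7.0 kcal/mol.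

Which heights stand behind these shifts? Computed throughout, keeping the structures of the saddle point and of the minima on both sides as B3LYP-D3(BJ)/def2-SVP gave them, the barrier in electronic energy above the reactant at its lowest located minimum in the gas phase is 25.7 kcal/mol at B3LYP-D3(BJ)/def2-SVP, 29.1 kcal/mol at B3LYP/def2-SVP, 23.8 kcal/mol at B3LYP-D3(BJ)/def2-TZVP, 31.1 kcal/mol at M06-2X/6-31G(d), 26.9 kcal/mol at PBE0-D3(BJ)/def2-TZVP and 32.7 kcal/mol at ωB97X-D/def2-SVP.

Does the energy of the whole step depend on the level in the same way? At the geometry's own level the step has a -19.0 kcal/mol reaction energy in electronic energy between the separate, relaxed molecules of the two sides at B3LYP-D3(BJ)/def2-SVP in the gas phase. With the dispersion term left out the calculation finds a -17.0 kcal/mol reaction energy in electronic energy between the separate, relaxed molecules of the two sides at B3LYP/def2-SVP//B3LYP-D3(BJ)/def2-SVP in the gas phase. The other basis set yields a -19.2 kcal/mol reaction energy in electronic energy between the separate, relaxed molecules of the two sides at B3LYP-D3(BJ)/def2-TZVP//B3LYP-D3(BJ)/def2-SVP in the gas phase. Next comes a -18.2 kcal/mol reaction energy in electronic energy between the separate, relaxed molecules of the two sides at M06-2X/6-31G(d)//B3LYP-D3(BJ)/def2-SVP in the gas phase. Then comes a -19.1 kcal/mol reaction energy in electronic energy between the separate, relaxed molecules of the two sides at PBE0-D3(BJ)/def2-TZVP//B3LYP-D3(BJ)/def2-SVP in the gas phase. The series closes with a -19.4 kcal/mol reaction energy in electronic energy between the separate, relaxed molecules of the two sides at ωB97X-D/def2-SVP//B3LYP-D3(BJ)/def2-SVP in the gas phase.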